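Study notes on two reactions, for my later self.

`CC(C)(C)[N:2]=[N+:6]=[N-:8].C/[CH:5]=[CH:3]/C=O>>CC(C)(C)[N:2]1[N:6]=[N:8][C@H:3](C=O)[C@H:5]1C`

`C[Si](C)(C)[N:2]=[N+:6]=[N-:8].C/[CH:5]=[CH:3]/C=O>>C[Si](C)(C)[N:2]1[N:6]=[N:8][C@H:3](C=O)[C@H:5]1C`

Taken from left to right as drawn, each of the two reactions is a 1,3-dipolar cycloaddition of an azide to an alkene.

The tert-butyl member and the trimethylsilyl member share the alkene `C/[CH:5]=[CH:3]/C=O`, with a methyl group on C5 and an aldehyde group on C3, and they share the azide chain N2, N6, N8, drawn with a plus charge on N6 and a minus charge on N8. Each left-hand side holds two separate molecules, the azide and the alkene. Each right-hand side holds one molecule without formal charges, built on a five-membered ring of N2, N6, N8, C3 and C5.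

Bond changes, the same for both members: N2-C5 forms and N8-C3 forms. N2-N6 drops to a single bond, and C5-C3 drops to a single bond. No drawn connection between atoms is lost.

The one changed group sits on N2. In the tert-butyl member, N2 bears a tert-butyl group, attached through its central carbon; in the trimethylsilyl member, N2 bears a trimethylsilyl group, attached through silicon. On the left-hand side, N2 is the substituted end of the azide chain; on the right-hand side, it is the ring nitrogen bonded to N6 and C5. On both sides, then, the group stands directly on an atom whose bonds change.

Only the medium changes; the reaction energies stay electronic and at B3LYP-D3(BJ)/def2-SVP; structures are not part of the comparison: reactants and products are the gas-phase ones in both media; lower means more negative or less positive, and a lower member is named only where the two differ by more than 1.0 kcal/mol; a reaction energy is, for both members, the difference between the separate, relaxed molecules of the two sides, left-hand side subtracted from right-hand side.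

The reaction energies in the gas phase are -21.3 kcal/mol (the tert-butyl member) and -17.3 kcal/mol (the trimethylsilyl member); the two differ by 4.0 kcal/mol, with the tert-butyl member the lower.

Taken in a conductor-like polarizable continuum model of acetonitrile, the reaction energy is -20.6 kcal/mol in the tert-butyl member's case and -16.6 kcal/mol in the trimethylsilyl member's; the difference comes to 4.0 kcal/mol, and the lower value belongs to the tert-butyl member.

Subtracting the tert-butyl member's reaction energy from the trimethylsilyl member's gives the energy of a formal exchange: the trimethylsilyl member's reaction forwards, the tert-butyl member's backwards.

The step from the gas phase to the conductor-like model of acetonitrile changes the reaction energy of the tert-butyl member by +0.7 kcal/mol and that of the trimethylsilyl member by +0.7 kcal/mol; the difference is +4.0 kcal/mol both times: unchanged to the tenth.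

For 837 counted pairs from 758 reactions of the class, the median shift of a reaction energy is 1.0 kcal/mol in size, the median change of a difference 0.5 kcal/mol; eight in ten differences change by 1.3 kcal/mol or less; a lower member is named in the gas phase in 574 pairs; in the conductor-like model of acetonitrile that member stays lower in 505, gives way in 8, and the call is too close in 61; this pair was itself counted for the class.

On a further pair from this class, the difference in the conductor-like model of acetonitrile can be put equal to the one in the gas phase, a rule that is off by 1.3 kcal/mol or less eight times out of ten; the lower member stays the lower in 505 of 574 pairs that can be ranked; single reaction energies are shifted at least twice as much, 1.0 kcal/mol against 0.5 kcal/mol in the median; the accuracy of the continuum model is not what these counts test.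

The rule holds exactly here: the difference is the same to the tenth at both settings; in the gas phase as in the conductor-like model of acetonitrile, the lower reaction energy belongs to the tert-butyl member.

How often such an estimate holds was counted on some computed cases of the class; for further cases it may hold less often.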